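The ring of atoms in which the bonds change is where this case begins: at the saddle point of `CC(=O)[N-:6]/[N+:9](C)=[N:5]/C(F)F.FC(F)(F)[C:8]#[CH:3]>>CC(=O)[N:6]1[N:9](C)[N:5](C(F)F)[C:8](C(F)(F)F)=[CH:3]1` that ring holds five atoms, N6, N9, N5, C8 and C3. The step drawn here, read from left to right, is a 1,3-dipolar cycloaddition of an azimine to an alkyne.

The structures show what has to happen. The three-nitrogen chain carries an acetyl group on N6, which bears the formal negative charge; a methyl group on N9, which bears the formal positive charge; and a difluoromethyl group on N5. The alkyne has a trifluoromethyl group on C8 and a hydrogen on C3. Two bonds form, N5-C8 and N6-C3, and they close a five-membered ring. The drawn double bond N5-N9 drops to a single bond, and the triple bond C8-C3 ends as a double bond.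

The saddle point and the minima on both sides were optimised at B3LYP-D3(BJ)/def2-SVP in gas phase, and every other level here is a single point on those structures. How high is the barrier at the level of the geometry? What do the other levels give for this saddle point, and how far do their numbers lie from that first one?

Now what follows is electronic energy at B3LYP-D3(BJ)/def2-SVP in the gas phase wherever nothing else is named, with each barrier counted from the separated molecules. The level of the geometry gives a barrier in electronic energy above the separated molecules at B3LYP-D3(BJ)/def2-SVP in the gas phase that comes to 3.8 kcal/mol. Two of the single points share one basis set. The calculation assigns the first of them a barrier in electronic energy above the separated molecules at B3LYP/6-31G(d)//B3LYP-D3(BJ)/def2-SVP in the gas phase that comes to 11.2 kcal/mol. Its partner on that basis set has a barrier in electronic energy above the separated molecules at B3LYP-D3(BJ)/6-31G(d)//B3LYP-D3(BJ)/def2-SVP in the gas phase that comes to 3.5 kcal/mol. A different functional on the basis set of the geometry brings a barrier in electronic energy above the separated molecules at PBE0-D3(BJ)/def2-SVP//B3LYP-D3(BJ)/def2-SVP in the gas phase that comes to 2.9 kcal/mol. The remaining pair also shares a basis set. One of these levels has a barrier in electronic energy above the separated molecules at M06-2X/6-311+G(d,p)//B3LYP-D3(BJ)/def2-SVP in the gas phase that comes to 9.1 kcal/mol. The other has a barrier in electronic energy above the separated molecules at ωB97X-D/6-311+G(d,p)//B3LYP-D3(BJ)/def2-SVP in the gas phase that comes to 10.5 kcal/mol.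

What of the product side, where the new ring stands complete? The level of the geometry gives a -76.4 kcal/mol reaction energy in electronic energy between the separate, relaxed molecules of the two sides at B3LYP-D3(BJ)/def2-SVP in the gas phase. The first pair of single points has a -66.6 kcal/mol reaction energy in electronic energy between the separate, relaxed molecules of the two sides at B3LYP/6-31G(d)//B3LYP-D3(BJ)/def2-SVP in the gas phase and a -74.6 kcal/mol reaction energy in electronic energy between the separate, relaxed molecules of the two sides at B3LYP-D3(BJ)/6-31G(d)//B3LYP-D3(BJ)/def2-SVP in the gas phase. The next level brings a -85.6 kcal/mol reaction energy in electronic energy between the separate, relaxed molecules of the two sides at PBE0-D3(BJ)/def2-SVP//B3LYP-D3(BJ)/def2-SVP in the gas phase. The last pair has a -75.2 kcal/mol reaction energy in electronic energy between the separate, relaxed molecules of the two sides at M06-2X/6-311+G(d,p)//B3LYP-D3(BJ)/def2-SVP in the gas phase and a -76.0 kcal/mol reaction energy in electronic energy between the separate, relaxed molecules of the two sides at ωB97X-D/6-311+G(d,p)//B3LYP-D3(BJ)/def2-SVP in the gas phase.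

Back at the saddle point, each single point can now be set against the level of the geometry, in the same order. For the opening pair, in electronic energy in the gas phase, the change from B3LYP-D3(BJ)/def2-SVP to B3LYP/6-31G(d)//B3LYP-D3(BJ)/def2-SVP raises the barrier, counted from the separated molecules, by 7.4 kcal/mol. Its partner comes next: in electronic energy in the gas phase, the change from B3LYP-D3(BJ)/def2-SVP to B3LYP-D3(BJ)/6-31G(d)//B3LYP-D3(BJ)/def2-SVP moves the barrier, counted from the separated molecules, by 0.3 kcal/mol, which counts as about the same. With the basis set of the geometry kept, in electronic energy in the gas phase, the change from B3LYP-D3(BJ)/def2-SVP to PBE0-D3(BJ)/def2-SVP//B3LYP-D3(BJ)/def2-SVP moves the barrier, counted from the separated molecules, by 0.9 kcal/mol, which counts as about the same. For the last pair, in electronic energy in the gas phase, the change from B3LYP-D3(BJ)/def2-SVP to M06-2X/6-311+G(d,p)//B3LYP-D3(BJ)/def2-SVP raises the barrier, counted from the separated molecules, by 5.3 kcal/mol. Finally, in electronic energy in the gas phase, the change from B3LYP-D3(BJ)/def2-SVP to ωB97X-D/6-311+G(d,p)//B3LYP-D3(BJ)/def2-SVP raises the barrier, counted from the separated molecules, by 6.7 kcal/mol.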